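Two bonds have to break and three have to change their order, and we read all of them off this drawing: `C[C@H:9]1[CH:5]=[C:6](c2ccccc2)[CH2:3][S:4]1(=O)=O>>C/[CH:9]=[CH:5]/[C:6](c1ccccc1)=[CH2:3].O=[S:4]=O`. C9-S4 breaks and C3-S4 breaks. C9-C5 rises to a double bond, C6-C3 rises to a double bond, and C5-C6 drops to a single bond. The ring as drawn has five atoms, S4, C3, C6, C5 and C9; the phenyl group stays on C6 and the methyl group stays on C9. The sulfur atom S4 leaves with its two oxygens as `O=S=O`, and `C=C(/C=C/C)c1ccccc1` remains. As drawn, from left to right, this step is a cheletropic loss of sulfur dioxide from a 3-sulfolene to a diene.

We have one saddle point for this step and the minima on both sides of it, all optimised at B3LYP-D3(BJ)/def2-SVP. Every other level on our board is a single point on those geometries. What barrier does each level give? What reaction energy? And how far does each barrier stand from the one at the geometry's own level? Unless something else is named, an energy here is an electronic energy at B3LYP-D3(BJ)/def2-SVP in the gas phase, and a barrier is counted from the reactant at its lowest located minimum.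

We start with the level that produced the geometries, which gives a 19.7 kcal/mol barrier in electronic energy above the reactant at its lowest located minimum at B3LYP-D3(BJ)/def2-SVP in the gas phase. Staying with the same basis set, we leave out the dispersion term and write down a 19.2 kcal/mol barrier in electronic energy above the reactant at its lowest located minimum at B3LYP/def2-SVP//B3LYP-D3(BJ)/def2-SVP in the gas phase. Still on that basis set, the next line on the board carries a 28.1 kcal/mol barrier in electronic energy above the reactant at its lowest located minimum at ωB97X-D/def2-SVP//B3LYP-D3(BJ)/def2-SVP in the gas phase. Now we change the basis set as well, and the calculation gives a 30.5 kcal/mol barrier in electronic energy above the reactant at its lowest located minimum at PBE0-D3(BJ)/def2-TZVP//B3LYP-D3(BJ)/def2-SVP in the gas phase. Beside it we write a 30.7 kcal/mol barrier in electronic energy above the reactant at its lowest located minimum at M06-2X/def2-TZVP//B3LYP-D3(BJ)/def2-SVP in the gas phase. The final barrier on the board is a 32.5 kcal/mol barrier in electronic energy above the reactant at its lowest located minimum at ωB97M-V/def2-TZVP//B3LYP-D3(BJ)/def2-SVP in the gas phase.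

Now the reaction energies, in the same order of levels. The level of the geometries comes with a reaction energy in electronic energy between the separate, relaxed molecules of the two sides at B3LYP-D3(BJ)/def2-SVP in the gas phase that comes to 10.5 kcal/mol. Leaving out the dispersion term, we have a reaction energy in electronic energy between the separate, relaxed molecules of the two sides at B3LYP/def2-SVP//B3LYP-D3(BJ)/def2-SVP in the gas phase that comes to 3.0 kcal/mol. The next line carries a reaction energy in electronic energy between the separate, relaxed molecules of the two sides at ωB97X-D/def2-SVP//B3LYP-D3(BJ)/def2-SVP in the gas phase that comes to 14.0 kcal/mol. Then we write down a reaction energy in electronic energy between the separate, relaxed molecules of the two sides at PBE0-D3(BJ)/def2-TZVP//B3LYP-D3(BJ)/def2-SVP in the gas phase that comes to 26.2 kcal/mol. Beside it stands a reaction energy in electronic energy between the separate, relaxed molecules of the two sides at M06-2X/def2-TZVP//B3LYP-D3(BJ)/def2-SVP in the gas phase that comes to 18.2 kcal/mol. The final entry is a reaction energy in electronic energy between the separate, relaxed molecules of the two sides at ωB97M-V/def2-TZVP//B3LYP-D3(BJ)/def2-SVP in the gas phase that comes to 18.5 kcal/mol.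

Now we set each barrier against the one at the geometry's own level, beginning with the dispersion term. At B3LYP-D3(BJ)/def2-SVP, in electronic energy, the D3(BJ) dispersion term moves the barrier, counted from the reactant at its lowest located minimum, by 0.5 kcal/mol, which counts as about the same. Next on the board, in electronic energy in the gas phase, the change from B3LYP-D3(BJ)/def2-SVP to ωB97X-D/def2-SVP//B3LYP-D3(BJ)/def2-SVP raises the barrier, counted from the reactant at its lowest located minimum, by 8.4 kcal/mol. On the following line, in electronic energy in the gas phase, the change from B3LYP-D3(BJ)/def2-SVP to PBE0-D3(BJ)/def2-TZVP//B3LYP-D3(BJ)/def2-SVP raises the barrier, counted from the reactant at its lowest located minimum, by 10.8 kcal/mol. Beside it, in electronic energy in the gas phase, the change from B3LYP-D3(BJ)/def2-SVP to M06-2X/def2-TZVP//B3LYP-D3(BJ)/def2-SVP raises the barrier, counted from the reactant at its lowest located minimum, by 11.0 kcal/mol. And for the final level on the board, in electronic energy in the gas phase, the change from B3LYP-D3(BJ)/def2-SVP to ωB97M-V/def2-TZVP//B3LYP-D3(BJ)/def2-SVP raises the barrier, counted from the reactant at its lowest located minimum, by 12.8 kcal/mol.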